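`O=[C:11]1[C@H:5]2[CH:1]=[C:9](C(F)(F)F)[C@@H:7]([O:6]1)[CH:4]=[C:10]2c1ccccn1>>O=[C:11]=[O:6].FC(F)(F)[c:9]1[cH:1][cH:5][c:10](-c2ccccn2)[cH:4][cH:7]1`

`O=[N+]([O-])c1ccc([C:10]2=[CH:4][C@@H:7]3[C:9](C(F)(F)F)=[CH:1][C@H:5]2[C:11](=O)[O:6]3)cc1>>O=[C:11]=[O:6].O=[N+]([O-])c1ccc(-[c:10]2[cH:5][cH:1][c:9](C(F)(F)F)[cH:7][cH:4]2)cc1`

The pair shown is made of two reactions of a single class: from left to right as drawn, a retro-Diels-Alder loss of carbon dioxide from the bicyclic adduct of a 2-pyrone and an alkyne each time.

The 2-pyridyl member and the 4-nitrophenyl member share one bicyclic skeleton on the left-hand side and carbon dioxide on the right-hand side. Each left-hand side is a single molecule: a carbocycle running through C1, C9, C7, C4, C10 and C5, with double bonds drawn at C1-C9 and C10-C4, and bridged between C5 and C7 by the carbonyl carbon C11 and the oxygen O6. C9 carries a trifluoromethyl group. Each right-hand side holds two molecules: carbon dioxide, which contains C11 and O6, and a biaryl whose benzene ring is made up of the former carbocycle.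

Two bonds break, C5-C11 and C7-O6, and no pair of atoms is bonded on the right that is unbonded on the left. O6-C11 rises to a double bond. C5-C1, C5-C10, C9-C7 and C7-C4 gain double-bond character in the benzene ring, which also contains C1-C9 and C10-C4.

The one group changed between the members stands on C10. In the 2-pyridyl member it is a pyridine ring joined through the carbon next to its nitrogen; in the 4-nitrophenyl member it is a benzene ring with a nitro group opposite the point of attachment. On the left-hand side, C10 belongs to neither broken bond: it is bonded directly to C5, one end of C5-C11, and lies two bonds from C7, one end of C7-O6. On the right-hand side the group remains on C10, a ring carbon of the biaryl, with C5 still its neighbour and C7 still two bonds away.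

Two reaction energies within 1.0 kcal/mol of each other are too close to call; otherwise the more negative one is named as the lower; only the medium changes; the reaction energies stay electronic and at B3LYP-D3(BJ)/def2-SVP; the four numbers rest on the structures optimised in the gas phase; either member's reaction energy is a difference between the separate, relaxed molecules of the two sides: right-hand side less left-hand side.

In the gas phase the 2-pyridyl member shows a reaction energy of -46.1 kcal/mol, the 4-nitrophenyl member one of -47.2 kcal/mol; the 4-nitrophenyl member's reaction energy is the lower of the two, by 1.1 kcal/mol.

Taken in a conductor-like polarizable continuum model of toluene, the reaction energy is -44.6 kcal/mol in the 2-pyridyl member's case and -45.6 kcal/mol in the 4-nitrophenyl member's: a difference of 1.0 kcal/mol, too close to call.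

Subtracting the 2-pyridyl member's reaction energy from the 4-nitrophenyl member's gives the energy of a formal exchange: the 4-nitrophenyl member's reaction forwards, the 2-pyridyl member's backwards.

Putting the conductor-like model of toluene in place of the gas phase shifts the 2-pyridyl member's reaction energy by +1.5 kcal/mol and the 4-nitrophenyl member's by +1.6 kcal/mol; the difference was -1.1 kcal/mol and becomes -1.0 kcal/mol: a change of 0.1 kcal/mol.

In this class, where 326 pairs of 245 reactions are counted, the median shift of a reaction energy is 1.6 kcal/mol in size, the median change of a difference 0.1 kcal/mol; eight in ten differences change by 0.3 kcal/mol or less; for the 247 pairs that can be ranked in the gas phase, the ranking in the conductor-like model of toluene is the same in 239, reversed in none and too close to call in 8; this pair is part of that count.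

In the case of one more pair from this class, take the difference as it stands in the gas phase and use that value in the conductor-like model of toluene: eight pairs out of ten stay within 0.3 kcal/mol; the ranking is kept in 239 of 247 ranked pairs; one reaction energy alone shifts by 1.6 kcal/mol in the median, at least double the 0.1 kcal/mol of a difference; agreement between the two settings is counted; the accuracy of the continuum model is a separate matter.

This pair's own difference changes by 0.1 kcal/mol between the two settings, within the rule's 0.3 kcal/mol; the 4-nitrophenyl member lies lower in the gas phase, while in the conductor-like model of toluene no lower member can be named.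

How often such an estimate holds was counted on some computed cases of the class; for further cases it may hold less often.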